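What has to be made and broken between the labelled atoms in `C[C:8]#[N+:9][CH-:7]/[C:4](C(F)F)=[N:1]/C>>C[c:8]1[n:9][cH:7][c:4](C(F)F)[n:1]1C`, and where does the barrier of this step stand in its class?

The step drawn here, read from left to right, is a ring closure of a C-imidoyl nitrile ylide to an imidazole.

One bond has to be made, C8-N1, and no bond is drawn as broken. The reactant is an open chain with its atoms in the sequence C8, N9, C7, C4, N1. C8 carries a methyl group and is joined to N9 by a triple bond, and N9 bears the formal positive charge. C7 carries one hydrogen and the formal negative charge. C4 carries the difluoromethyl group and is joined to N1 by a double bond, and N1 carries a methyl group. The new bond C8-N1 joins the two ends of that chain, so a five-membered ring closes. In the imidazole as drawn, C8-N9 drops from a triple to a double bond, C7-C4 rises to a double bond and C4-N1 drops to a single bond. The product carries no formal charges.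

Every structure stays as optimised in the gas phase; a solvent model changes the energy alone; as its zero a barrier has the reactant at its lowest located minimum; barriers are told in electronic energy, at B3LYP-D3(BJ)/def2-SVP. For this step a barrier of 1.5 kcal/mol in the gas phase stands beside one of 2.4 kcal/mol in a conductor-like polarizable continuum model of acetonitrile: a change of +0.9 kcal/mol. Across the 64 steps counted in this class, this change of medium moves the barrier by +0.9 kcal/mol in the median; +0.4 kcal/mol to +1.3 kcal/mol covers eight of ten steps; this step is one of the counted; it lies within that span. Should a further step of the class come up, to get the barrier in the conductor-like model of acetonitrile, add 0.9 kcal/mol to the one in the gas phase; the margin on that is 0.5 kcal/mol, the span's greatest distance from the median; that margin is on the change of medium alone; with 0.5 kcal/mol of margin on 0.9 kcal/mol, eight cases of ten share the sign of the shift, while its size runs from +0.4 kcal/mol to +1.3 kcal/mol. Put to this step, the rule gives 1.5 kcal/mol plus 0.9 kcal/mol, or 2.4 kcal/mol: to the tenth the barrier computed in the conductor-like model of acetonitrile; without the 0.9 kcal/mol of the rule the gap is 0.9 kcal/mol.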